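We have the step on the board, and we read it from left to right: `CC[N+:9](=[CH2:3])[O-:4].C[C:1]#[C:2]C1CCC1>>CC[N:9]1[CH2:3][C:1](C)=[C:2](C2CCC2)[O:4]1`. Let us begin at N9. It carries an ethyl group and a formal positive charge, it is doubly bonded to the methylene carbon C3, and it is singly bonded to O4, which carries a formal negative charge and has no other neighbour. C3 has two hydrogens besides its link to N9. The second partner is a triple bond between C1 and C2, with a methyl group on C1 and a cyclobutyl group on C2; each of these two carbons bears one group and nothing else.

The step drawn here, read from left to right, is a 1,3-dipolar cycloaddition of a nitrone to an alkyne.

On the right of the arrow, the same atoms stand in a five-membered ring: N9, C3, C1, C2 and O4. Two new bonds form, C3-C1 and O4-C2. C3-N9 drops to a single bond, and C1-C2 is drawn as a double bond in the ring. The methyl group stays on C1, the cyclobutyl group stays on C2 with its four-membered ring as drawn, the ethyl group stays on N9, and the drawn ring carries no formal charges.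

We want numbers along the path now, and we fix our terms on the board: the level is B3LYP-D3(BJ)/def2-SVP in the gas phase, the energies are given in electronic energy and a barrier is counted from the complex of the two partners, unless something else is named. For the bonds, the bond orders are of Wiberg's kind, in the IAO basis and the charges are IAO charges.

Our eyes go to C3 and C1, and to O4 and C2. Once 3% of the stretch of the path in which the bonds change lies behind, the electronic energy at B3LYP-D3(BJ)/def2-SVP in the gas phase has come to 8.1 kcal/mol above the complex of the two partners; C3-C1 measures 2.68 Å (bond order 0.06), O4-C2 measures 2.52 Å (0.06).

Where does the transition state lie? 39% of the stretch of the path in which the bonds change lies before the transition state. And how do we judge it by the bond orders? Early or late is judged here by the bond orders: on average the two forming bonds have come 31% of their way at the transition state (early under 40%, late over 60%), which makes it early; the place on the way, in per cent of the stretch, is a second measure.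

How high is the barrier? The calculation gives a barrier that comes to 16.3 kcal/mol above the complex of the two partners, in electronic energy at B3LYP-D3(BJ)/def2-SVP in the gas phase. Beside it stands a barrier that comes to 19.4 kcal/mol above the complex of the two partners, in electronic energy at ωB97M-V/def2-TZVP//B3LYP-D3(BJ)/def2-SVP in the gas phase. Along the path the bonds change in one stage.

Back to the same atoms, C3 and C1, O4 and C2. Once 96% of the stretch of the path in which the bonds change lies behind, the electronic energy at B3LYP-D3(BJ)/def2-SVP in the gas phase has come to 25.7 kcal/mol below the complex of the two partners; C3-C1 measures 1.55 Å (bond order 0.96), O4-C2 measures 1.51 Å (0.92). The point at 96% of that stretch is not the path's end: its energy stands 14.2 kcal/mol above the minimum at the product end of the path. The step has a reaction energy that comes to -39.9 kcal/mol between the minima at the two ends of the path, in electronic energy at B3LYP-D3(BJ)/def2-SVP in the gas phase.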